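`CC(=O)[C@@H:4]1[CH:6]=[CH:2][CH2:5][N:1]=[N:9]1`

The question: in the step drawn below, which bonds change between which atoms, and what is its barrier? An acetyl group sits on C4, which also bears one hydrogen and is bonded to N9 and C6; the other carbon bound to nitrogen, C5, is a methylene group bonded to N1 and C2. The step as drawn is `CC(=O)[C@@H:4]1[CH:6]=[CH:2][CH2:5][N:1]=[N:9]1>>CC(=O)/[CH:4]=[CH:6]\[CH:2]=[CH2:5].[N:1]#[N:9]`. The step drawn here, read from left to right, is a retro-Diels-Alder loss of dinitrogen from a 3,6-dihydropyridazine to a diene.

The reactant `CC(=O)[C@@H:4]1[CH:6]=[CH:2][CH2:5][N:1]=[N:9]1` is a six-membered ring of four carbons and two nitrogens, running C4, C6, C2, C5, N1, N9. It holds a carbon-carbon double bond between C6 and C2 and a nitrogen-nitrogen double bond between N1 and N9. C4 is its one stereocentre. C6 and C2 carry one hydrogen each, N1 and N9 carry none, and the acetyl group is the one substituent on the ring.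

Two bonds break, C4-N9 and C5-N1, each joining a ring carbon to a ring nitrogen. C6-C2 drops to a single bond. C4-C6 rises to a double bond, and C4 is no longer a stereocentre. C2-C5 rises to a double bond, and C5 is then a terminal methylene end. N1-N9 rises to a triple bond, and these two atoms depart as `N#N`. The other product is the open-chain diene `[CH2:5]=[CH:2]/[CH:6]=[CH:4]\C(C)=O`, with the acetyl group and C2 cis across C4-C6. The acetyl group keeps its bond to C4, and no carbon-hydrogen bond changes. In the transition state, the acetyl carbonyl group is s-cis to the forming C4-C6 double bond.

Gas phase, electronic energies, barriers from the reactant at its lowest located minimum; the geometries come from B3LYP-D3(BJ)/def2-SVP. The barrier of this step: 7.5 kcal/mol at B3LYP-D3(BJ)/def2-SVP; 13.4 kcal/mol at ωB97M-V/def2-TZVP; the move, +5.9 kcal/mol. Over 326 steps of the class, computed alike, that change has a median of +3.3 kcal/mol; its middle eight tenths run from +2.5 kcal/mol to +4.4 kcal/mol: this step lies over the upper end of that span. What to allow for on a next step of this class computed alike: 1.1 kcal/mol around the barrier at B3LYP-D3(BJ)/def2-SVP with the class's median added, as in eight of ten or more of these steps. For this step the sum did not come within the allowance: 10.8 kcal/mol, 2.6 kcal/mol from its barrier at ωB97M-V/def2-TZVP.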